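`C[C:6]#[N+:8][CH2-:5].CO[C:2]#[C:4]C>>CO[C:2]1=[C:4](C)[CH2:5][N:8]=[C:6]1C`

`C[C:6]#[N+:8][CH2-:5].CC[C:2]#[C:4]C>>CC[C:2]1=[C:4](C)[CH2:5][N:8]=[C:6]1C`

One class holds both reactions shown: taken from left to right as drawn, either one is a 1,3-dipolar cycloaddition of a nitrile ylide to an alkyne.

The one change between the two structures is the group on C2: the methoxy member has a methoxy group there, the ethyl member an ethyl group. On the left-hand side of each reaction stand two molecules: the nitrile ylide, with its methylene end C5, its nitrogen N8 and its carbon C6 bearing a methyl group, and an alkyne, with a triple bond C2-C4 and a methyl group on C4. On the right-hand side stands one molecule, a five-membered ring of C2, C4, C5, N8 and C6. Two bonds are new in both members: C6-C2 and C5-C4. No bond is gone outright; C2-C4 drops to a double bond, and the carbon-nitrogen triple bond at C6 becomes a double bond. On both sides the changed group sits directly on C2, an atom that takes a new bond: an alkyne carbon on the left, a ring carbon on the right.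

Neither the kind of energy nor the medium changes: each number is an electronic reaction energy in the gas phase; lower means more negative or less positive, and a lower member is named only where the two differ by more than 1.0 kcal/mol; for both members the reaction energy is taken between the separate, relaxed molecules of the two sides, right-hand side less left-hand side; the same structures, those optimised at B3LYP-D3(BJ)/def2-SVP, are used at both levels.

At B3LYP-D3(BJ)/def2-SVP the methoxy member shows a reaction energy of -98.9 kcal/mol, the ethyl member one of -90.8 kcal/mol, so that the methoxy member lies 8.1 kcal/mol lower.

Taken at B3LYP-D3(BJ)/def2-TZVP, the reaction energy is -93.7 kcal/mol in the methoxy member's case and -85.5 kcal/mol in the ethyl member's: the methoxy member is lower in reaction energy by 8.2 kcal/mol.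

Subtracting the methoxy member's reaction energy from the ethyl member's gives the energy of a formal exchange: the ethyl member's reaction forwards, the methoxy member's backwards.

From B3LYP-D3(BJ)/def2-SVP to B3LYP-D3(BJ)/def2-TZVP, +5.2 kcal/mol is the shift of the methoxy member's reaction energy and +5.3 kcal/mol that of the ethyl member's; that takes the difference from +8.1 kcal/mol to +8.2 kcal/mol: a change of 0.1 kcal/mol.

In this class, where 330 pairs of 305 reactions are counted, signs aside, the median is 5.7 kcal/mol for a reaction energy's shift and 0.3 kcal/mol for a difference's change, and 0.6 kcal/mol bounds the change in eight pairs out of ten; for the 193 pairs that can be ranked at B3LYP-D3(BJ)/def2-SVP, the ranking at B3LYP-D3(BJ)/def2-TZVP is the same in 174, reversed in none and too close to call in 19; the pairs counted for the class include this pair.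

On a further pair from this class, the difference at B3LYP-D3(BJ)/def2-SVP is kept as the estimate at B3LYP-D3(BJ)/def2-TZVP, with 0.6 kcal/mol either way covering eight cases out of ten; the lower member stays the lower in 174 of 193 pairs that can be ranked; one reaction energy alone shifts by 5.7 kcal/mol in the median, at least double the 0.3 kcal/mol of a difference; the 0.6 kcal/mol reflects how the differences scatter, not how accurate either level is.

This pair's own difference changes by 0.1 kcal/mol between the two settings, within the rule's 0.6 kcal/mol; the ranking is the same both times: the methoxy member lies lower at B3LYP-D3(BJ)/def2-SVP and at B3LYP-D3(BJ)/def2-TZVP.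

How often such an estimate holds was counted on some computed cases of the class; for further cases it may hold less often.

The reaction energies are better taken from ωB97M-V/def2-TZVP, which on the same geometries gives -103.3 kcal/mol for the methoxy member and -94.7 kcal/mol for the ethyl member.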